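Pair to keep for later, the trifluoromethyl member and then the methyl member:

`C[C:4](=[CH2:6])[C:7](F)=[CH2:1].FC(F)(F)[CH:8]=[O:3]>>C[C:4]1=[C:7](F)[CH2:1][O:3][C@H:8](C(F)(F)F)[CH2:6]1`

`C[C:4](=[CH2:6])[C:7](F)=[CH2:1].C[CH:8]=[O:3]>>C[C:4]1=[C:7](F)[CH2:1][O:3][C@H:8](C)[CH2:6]1`

The pair shown is made of two reactions of a single class: each time, from left to right as drawn, a hetero-Diels-Alder reaction of a diene with a heterodienophile.

Same in both: the diene `[CH2:6]=[C:4](C)[C:7](=[CH2:1])F` on the left-hand side, a four-carbon chain C6, C4, C7, C1 with double bonds at C6-C4 and C7-C1, a methyl group on C4 and a fluorine on C7. Its partner on that side is an aldehyde with C8-O3 as the carbon-oxygen double bond: `[O:3]=[CH:8]C(F)(F)F` in the trifluoromethyl member, `C[CH:8]=[O:3]` in the methyl member. The right-hand side is one molecule each time, `C[C:4]1=[C:7](F)[CH2:1][O:3][C@H:8](C(F)(F)F)[CH2:6]1` for the trifluoromethyl member and `C[C:4]1=[C:7](F)[CH2:1][O:3][C@H:8](C)[CH2:6]1` for the methyl member, with a six-membered ring running C4, C7, C1, O3, C8, C6.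

The bond changes are identical for the two members. Two bonds form, C6-C8 and C1-O3, and they join the two molecules of the left-hand side. C6-C4, C7-C1 and C8-O3 each drops to a single bond, and C4-C7 rises to a double bond.

The one changed group is the group on C8: trifluoromethyl in the trifluoromethyl member, methyl in the methyl member. It stands directly on an atom whose bonds change, on the aldehyde carbon on the left and on the ring carbon bonded to O3 and C6 on the right.

Lower means further towards the negative; at 1.0 kcal/mol or less apart, two reaction energies are too close to call; the four reaction energies are electronic energies, computed for the gas phase; the structures of reactants and products were optimised once, at B3LYP-D3(BJ)/def2-SVP, and both levels use them; either member's reaction energy is a difference between the separate, relaxed molecules of the two sides: right-hand side less left-hand side.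

At B3LYP/def2-SVP, -30.1 kcal/mol is computed as the reaction energy of the trifluoromethyl member, -21.3 kcal/mol as that of the methyl member; the trifluoromethyl member's reaction energy is the lower of the two, by 8.8 kcal/mol.

The trifluoromethyl member has a reaction energy of -35.3 kcal/mol at B3LYP-D3(BJ)/def2-SVP, the methyl member one of -26.3 kcal/mol; the difference comes to 9.0 kcal/mol, and the lower value belongs to the trifluoromethyl member.

On paper, the methyl member's reaction forwards and the trifluoromethyl member's backwards add up to an exchange, whose energy is the methyl member's reaction energy less the trifluoromethyl member's.

As the level changes, the trifluoromethyl member's reaction energy shifts by -5.2 kcal/mol, the methyl member's by -5.0 kcal/mol; the difference between the two changes by 0.2 kcal/mol, from +8.8 kcal/mol to +9.0 kcal/mol.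

Within the class (1,499 counted pairs from 1,358 reactions), the median sizes are 6.8 kcal/mol for the shift of a reaction energy and 0.4 kcal/mol for the change of a difference; in eight pairs out of ten the change stays at 1.3 kcal/mol or less; 1,148 pairs can be ranked at B3LYP/def2-SVP, and at B3LYP-D3(BJ)/def2-SVP the ranking is unchanged in 1,013, reversed in 6 and lost, as too close, in 129; the pairs counted for the class include this pair.

On a further pair from this class, take the difference as it stands at B3LYP/def2-SVP and use that value at B3LYP-D3(BJ)/def2-SVP: eight pairs out of ten stay within 1.3 kcal/mol; the lower member stays the lower in 1,013 of 1,148 pairs that can be ranked; single reaction energies are shifted at least twice as much, 6.8 kcal/mol against 0.4 kcal/mol in the median; agreement between the two settings is counted; the accuracy of either level is a separate matter.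

Held against that rule, this pair's difference changes by 0.2 kcal/mol, within the rule's 1.3 kcal/mol; the ranking is the same both times: the trifluoromethyl member lies lower at B3LYP/def2-SVP and at B3LYP-D3(BJ)/def2-SVP.

How often such an estimate holds was counted on some computed cases of the class; for further cases it may hold less often.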